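The forecaster could see the structures, the bonds that change, the level, the medium and the question asked. It could see no number from the calculation. The reactant `O=[S:7]1(=O)[CH2:4][CH:1]=[C:9](c2c(F)c(F)c(F)c(F)c2F)[CH2:3]1` is a five-membered ring with one sulfur in it. S7 carries two oxygens and is bonded to C4 and C3. C1 and C9 share the drawn double bond. C9 also bears the pentafluorophenyl group, and C3 is the methylene end next to it. In the same step, C4-S7 and C3-S7 break. Sulfur dioxide `O=S=O` leaves and the diene `[CH2:4]=[CH:1][C:9](=[CH2:3])c1c(F)c(F)c(F)c(F)c1F` remains. On paper, C4-C1 and C9-C3 each rise to a double bond, and C1-C9 drops to a single bond.

The forecaster reasoned that two fairly strong carbon-sulfur bonds must lengthen considerably before the diene conjugation pays back. It reasoned that this stretching should set the height of the barrier. The forecaster argued that the developing orbital at C3 would sit next to C9, where it mistakenly thought the fluorinated ring could spread charge or spin (C9 is the middle carbon of the allyl unit, so charge or spin at C3 spreads to C1 and not into that ring). It expected C3-S7 to run ahead of C4-S7, and the step should be somewhat asynchronous. It pictured C3-S7 as the longer of the two at the transition state. Both bonds should be stretched past a normal single bond yet still short of separation. The forecaster concluded that such a geometry would lie midway along the path and that the transition state would be central.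

Now the energies. What follows is electronic energy at PBE0-D3(BJ)/def2-SVP on geometries from B3LYP-D3(BJ)/def2-SVP in the gas phase wherever nothing else is named, with each barrier counted from the reactant at its lowest located minimum. Between the two sides of the reaction the calculation places a reaction energy of 19.7 kcal/mol in electronic energy between the separate, relaxed molecules of the two sides at PBE0-D3(BJ)/def2-SVP//B3LYP-D3(BJ)/def2-SVP in the gas phase. How much does the surrounding medium move the climb? Going from the gas phase to the SMD (solvation model based on density) continuum model of acetonitrile at B3LYP-D3(BJ)/def2-SVP, in electronic energy, raises the barrier, counted from the reactant at its lowest located minimum, by 1.6 kcal/mol. Going from the gas phase to a conductor-like polarizable continuum model of acetonitrile at B3LYP-D3(BJ)/def2-SVP, in electronic energy, raises the barrier, counted from the reactant at its lowest located minimum, by 1.4 kcal/mol. Going from the gas phase to a conductor-like polarizable continuum model of toluene at B3LYP-D3(BJ)/def2-SVP, in electronic energy, moves the barrier, counted from the reactant at its lowest located minimum, by 0.9 kcal/mol, which counts as about the same. Back to the height of the step itself. Keeping the structures of the saddle point and of the minima on both sides as B3LYP-D3(BJ)/def2-SVP gave them, the barrier in electronic energy above the reactant at its lowest located minimum in the gas phase is 20.4 kcal/mol at B3LYP-D3(BJ)/def2-SVP, 25.9 kcal/mol at B3LYP-D3(BJ)/def2-TZVP, 29.0 kcal/mol at M06-2X/6-311+G(d,p), 32.5 kcal/mol at M06-2X/def2-TZVP and 28.0 kcal/mol at PBE0-D3(BJ)/def2-SVP. The blind forecast of 32.0 kcal/mol for the barrier in electronic energy above the reactant at its lowest located minimum at PBE0-D3(BJ)/def2-SVP//B3LYP-D3(BJ)/def2-SVP in the gas phase lies 4.0 kcal/mol over the calculated value.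

Next, the geometry. The ring starts with C4-S7 at 1.84 Å at the reactant end of the path and C3-S7 at 1.84 Å. The saddle point carries a single imaginary frequency of 294i cm-1. Now the sulfur bond to C4. The optimised saddle point has C4-S7 at 2.45 Å at the transition state. The forecast of 2.30 Å for C4-S7 is 0.15 Å shorter than the calculated value and counts as a hit. On the other side of the sulfur, the computed structure has C3-S7 at 2.18 Å. The forecast of 2.47 Å for C3-S7 is 0.29 Å longer than the calculated value. Side by side, C3-S7 at the transition state, 2.18 Å, is shorter than C4-S7, 2.45 Å. The forecast that C3-S7 would be the longer of the two does not hold.

A second view of the saddle point comes from the electrons. The bond orders are of Wiberg's kind, in the IAO basis and the charges are IAO charges, at B3LYP-D3(BJ)/def2-SVP. The two breaking bonds stand at a C4-S7 bond order of 0.28 at the transition state and a C3-S7 bond order of 0.42. Along the carbon chain the calculation has a C4-C1 bond order of 1.46, a C9-C3 bond order of 1.30 and a C1-C9 bond order of 1.42. Charges get read atom by atom, each beside its reactant value. The first pair is a charge of 1.92 e on S7 at the reactant end of the path against a charge of 1.53 e on S7 at the transition state. The second pair is a charge of -0.44 e on C4 at the reactant end of the path against a charge of -0.30 e on C4 at the transition state. The third pair is a charge of -0.45 e on C3 at the reactant end of the path against a charge of -0.34 e on C3 at the transition state.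

The imaginary mode comes next. C4-S7 makes up 47% of the stretching of the two breaking bonds in the imaginary mode, and C3-S7 makes up 53% of the stretching of the two breaking bonds in the imaginary mode. How far has each bond come by this point? C4-S7 has made 62% of its change in bond order at the transition state, and C3-S7 has made 45% of its change in bond order. C4-S7 is further along than C3-S7 at the transition state. The forecast that C3-S7 would run ahead does not hold. Along the path the bonds change in one stage. The two breaking bonds have made 54% of their change in bond order on average at the transition state. The blind forecast that the transition state would be central holds: this is a central transition state.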